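Let us put the step on the board: `COc1cccc([N+:6](=[CH2:7])[CH-:4]/[CH:5]=[CH:10]\[CH3:9])c1>>COc1cccc([N:6]([CH3:7])/[CH:4]=[CH:5]\[CH:10]=[CH2:9])c1`. Two bonds have to change: H9-C9 breaks and H9-C7 forms. As drawn, from left to right, this step is a [1,6] shift of hydrogen from a methyl group, cis to the dipole on the far carbon of the vinyl group, to the methylene end of a vinyl azomethine ylide, giving an N-methyl-1-aminodiene. The hydrogen H9 starts on C9, the methyl carbon at the end of the chain, and ends on C7, the carbon attached to N6. The drawn bonds between those two carbons shift as well: C9-C10 rises to a double bond, C5-C4 rises to a double bond, C10-C5 drops to a single bond and N6-C7 drops to a single bond. As drawn, the reactant carries a positive charge on N6 and a negative charge on C4, and the product carries no formal charge.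

What do we want to know? How high does the saddle point stand above the reactant? Does that height stay put when we pass from one kind of energy to another? And how does it move when we keep the geometries and change the level of theory?

We need a convention before any number: energies are given in electronic energy at ωB97M-V/def2-TZVP//B3LYP-D3(BJ)/def2-SVP in the gas phase and a barrier is counted from the reactant at its lowest located minimum, unless something else is named. In the calculation, H9 crosses from C9 to C7 over a barrier of 7.3 kcal/mol at ωB97M-V/def2-TZVP//B3LYP-D3(BJ)/def2-SVP in the gas phase, in electronic energy, above the reactant at its lowest located minimum.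

Now we walk along the kinds of energy, one rung at a time. With zero-point energy counted, the calculation has a barrier of 5.9 kcal/mol at ωB97M-V/def2-TZVP//B3LYP-D3(BJ)/def2-SVP in the gas phase, in electronic energy with zero-point energy, above the reactant at its lowest located minimum. The enthalpy rung carries a barrier of 4.9 kcal/mol at ωB97M-V/def2-TZVP//B3LYP-D3(BJ)/def2-SVP in the gas phase, in enthalpy, above the reactant at its lowest located minimum. On the free-energy rung we write a barrier of 7.5 kcal/mol at ωB97M-V/def2-TZVP//B3LYP-D3(BJ)/def2-SVP in the gas phase, in free energy (harmonic, 1 atm), above the reactant at its lowest located minimum.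

Now for the soft vibrations. The treatment of low modes after Grimme places the entropy of each vibration between that of a harmonic oscillator and that of a free rotor, closer to the rotor the softer the vibration, while zero-point energy and enthalpy stay harmonic. With that treatment we arrive at a barrier of 7.2 kcal/mol at ωB97M-V/def2-TZVP//B3LYP-D3(BJ)/def2-SVP in the gas phase, in free energy (low modes after Grimme, 1 atm), above the reactant at its lowest located minimum.

The standard state is the remaining choice on our ladder. Taken at the other standard state, the harmonic treatment gives a barrier of 7.5 kcal/mol at ωB97M-V/def2-TZVP//B3LYP-D3(BJ)/def2-SVP in the gas phase, in free energy (harmonic, 1 M), above the reactant at its lowest located minimum. The treatment after Grimme, at that same standard state, gives a barrier of 7.2 kcal/mol at ωB97M-V/def2-TZVP//B3LYP-D3(BJ)/def2-SVP in the gas phase, in free energy (low modes after Grimme, 1 M), above the reactant at its lowest located minimum.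

We now keep the geometries as they stand and turn to the level of theory. The barrier in electronic energy above the reactant at its lowest located minimum in the gas phase, always with the saddle point and the minima on both sides as optimised at B3LYP-D3(BJ)/def2-SVP, comes to 5.1 kcal/mol at B3LYP-D3(BJ)/def2-SVP, 3.5 kcal/mol at PBE0-D3(BJ)/def2-SVP, 5.4 kcal/mol at PBE0-D3(BJ)/def2-TZVP, 6.4 kcal/mol at ωB97X-D/6-311+G(d,p) and 7.3 kcal/mol at ωB97M-V/def2-TZVP. Set against the level of the geometries, going from B3LYP-D3(BJ)/def2-SVP to PBE0-D3(BJ)/def2-SVP//B3LYP-D3(BJ)/def2-SVP, in electronic energy in the gas phase, lowers the barrier, counted from the reactant at its lowest located minimum, by 1.6 kcal/mol. Staying with the same reference, going from B3LYP-D3(BJ)/def2-SVP to PBE0-D3(BJ)/def2-TZVP//B3LYP-D3(BJ)/def2-SVP, in electronic energy in the gas phase, moves the barrier, counted from the reactant at its lowest located minimum, by 0.3 kcal/mol: the two values count as about the same. On the same reckoning, going from B3LYP-D3(BJ)/def2-SVP to ωB97X-D/6-311+G(d,p)//B3LYP-D3(BJ)/def2-SVP, in electronic energy in the gas phase, raises the barrier, counted from the reactant at its lowest located minimum, by 1.3 kcal/mol.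

Last, we follow the path out to the product. The step has a reaction energy of -29.7 kcal/mol at ωB97M-V/def2-TZVP//B3LYP-D3(BJ)/def2-SVP in the gas phase, in electronic energy, between the minima at the two ends of the path. The same two minima show a reaction energy of -25.5 kcal/mol at B3LYP-D3(BJ)/def2-SVP in the gas phase, in electronic energy, between the minima at the two ends of the path.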